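`Clc1cccc([N:4]=[N+:6]=[N-:5])c1.CO/[CH:1]=[CH:7]/[N+](=O)[O-]`

Notes to self on one azide step, so that I can rebuild it from the structures later. Start with what sits where. On the alkene, C1 carries a methoxy group and C7 carries a nitro group, and each of the two carbons also has one hydrogen. On the azide, N4 is the nitrogen bonded to the aryl ring, N6 is the middle nitrogen and N5 is the terminal one. The aryl ring has a chlorine meta to the azide. The reaction as drawn: `Clc1cccc([N:4]=[N+:6]=[N-:5])c1.CO/[CH:1]=[CH:7]/[N+](=O)[O-]>>CO[C@@H:1]1[N:4](c2cccc(Cl)c2)[N:6]=[N:5][C@H:7]1[N+](=O)[O-]`

The step drawn here, read from left to right, is a 1,3-dipolar cycloaddition of an azide to an alkene.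

Now the labels. N4-C1 forms and N5-C7 forms, so the methoxy carbon ends up bonded to the aryl-bearing nitrogen and the nitro carbon ends up bonded to the terminal nitrogen. C1-C7 and N4-N6 each drop to a single bond. The product is a five-membered ring with the methoxy and nitro groups on neighbouring carbons and the aryl ring on a nitrogen.

The saddle point and the minima on both sides were optimised at B3LYP-D3(BJ)/def2-SVP, and every other level here is a single point on those geometries. How high is the saddle point? How far do the numbers differ from level to level? What does the reaction energy come to at each one?

Unless something else is named, barriers are counted from the separated molecules and given in electronic energy, in the gas phase, at B3LYP-D3(BJ)/def2-SVP. The calculation arrives at a 14.1 kcal/mol barrier in electronic energy above the separated molecules at B3LYP-D3(BJ)/def2-SVP in the gas phase. For the whole step, the same structures give a reaction energy that comes to -21.5 kcal/mol in electronic energy between the separate, relaxed molecules of the two sides at B3LYP-D3(BJ)/def2-SVP in the gas phase.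

Next come single points that share their basis set with the level of the geometries. What does a change of functional alone do for this saddle point? The single points bring a 13.8 kcal/mol barrier in electronic energy above the separated molecules at PBE0-D3(BJ)/def2-SVP//B3LYP-D3(BJ)/def2-SVP in the gas phase. For this one saddle point, from B3LYP-D3(BJ)/def2-SVP to PBE0-D3(BJ)/def2-SVP//B3LYP-D3(BJ)/def2-SVP the barrier, counted from the separated molecules, moves by 0.3 kcal/mol: the two values count as about the same; both barriers are in electronic energy in the gas phase. The two sides of the reaction stand at a reaction energy that comes to -28.8 kcal/mol in electronic energy between the separate, relaxed molecules of the two sides at PBE0-D3(BJ)/def2-SVP//B3LYP-D3(BJ)/def2-SVP in the gas phase.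

Then come single points where functional and basis set both differ from those of the level of the geometries. What number comes out for the same structures? These single points bring a 17.2 kcal/mol barrier in electronic energy above the separated molecules at M06-2X/6-31G(d)//B3LYP-D3(BJ)/def2-SVP in the gas phase. The two sides of the reaction stand at a reaction energy that comes to -28.7 kcal/mol in electronic energy between the separate, relaxed molecules of the two sides at M06-2X/6-31G(d)//B3LYP-D3(BJ)/def2-SVP in the gas phase. For this saddle point again, from B3LYP-D3(BJ)/def2-SVP to M06-2X/6-31G(d)//B3LYP-D3(BJ)/def2-SVP the barrier, counted from the separated molecules, rises by 3.1 kcal/mol; both barriers are in electronic energy in the gas phase.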